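The question: for the step `[H]/N=[CH:1]/C.C[C:6](N)=[O:5]>>[H]/N=[C:1](/C)[C:6](C)(N)[OH:5]`, how large is the barrier in each of two kinds of calculation on one set of geometries, where does the difference between them lie among steps of its class, and what allowance does a next step of that class need? The bonds to be made and broken come straight off the labels: C6-C1 forms, O5-H1 forms, C1-H1 breaks, and C6-O5 drops to a single bond. Steps of two public data sets, computed anew, with the same pattern of forming, breaking and order-changing bonds between the same elements make up its class. One reactant, `[H]/N=[CH:1]/C`, is ethanimine: C1 carries a methyl group, the hydrogen H1 and a double bond to a nitrogen that bears one hydrogen of its own. The other reactant, `C[C:6](N)=[O:5]`, is acetamide: C6 carries a methyl group, an amino group and the double bond to O5. Neither molecule carries a formal charge, and each of the two reacting carbons has three neighbours as drawn. Two molecules become one, and every atom of both reactants stays in the product. H1 passes from C1 to O5. At the saddle point the reacting atoms C1, H1, O5 and C6 form a ring of four atoms. No bond to either nitrogen is made or broken: the carbon-nitrogen double bond at C1 and the amino group on C6 stand in the product as they stand in the reactants. What is new in the product, `[H]/N=[C:1](/C)[C:6](C)(N)[OH:5]`, is the carbon-carbon bond C6-C1 and the hydroxyl group on C6: C1 now bears C6 in place of H1, and C6 bears a methyl group, the amino group, the hydroxyl group and C1. On geometries from B3LYP-D3(BJ)/def2-SVP throughout: electronic energies in the gas phase, with barriers from the separated molecules. The barrier of this step: 75.3 kcal/mol at B3LYP/def2-SVP; 70.1 kcal/mol at B3LYP-D3(BJ)/def2-SVP; the move, -5.2 kcal/mol. Its class, 89 steps computed alike, has a median of -4.8 kcal/mol for that change, with eight of ten from -6.6 kcal/mol to -3.8 kcal/mol: this step lies inside that span. The barrier at B3LYP/def2-SVP with the class's median added came within 1.8 kcal/mol of the barrier at B3LYP-D3(BJ)/def2-SVP in eight of ten or more of these steps: allow for as much on a next step of the class. On this step itself 75.3 kcal/mol with the median added gives 70.5 kcal/mol, 0.4 kcal/mol from the 70.1 kcal/mol at B3LYP-D3(BJ)/def2-SVP: within that allowance; without the median added the miss is 5.2 kcal/mol; this step is one of the 89 steps counted.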